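The question is this: for the step `Clc1ccc([CH:1]=[N+:7]=[N-:2])cc1.C[C:5]#[C:9]CC#N>>C[C:5]1=[C:9](CC#N)[C@H:1](c2ccc(Cl)cc2)[N:7]=[N:2]1`, what can be reasoned from the structures alone about the barrier, the lengths of the forming bonds and the position of the transition state, and what does the calculation then give?

The forecaster could see the two structures and the bonds that change, and it could see no number of the calculation. The step drawn here, read from left to right, is a 1,3-dipolar cycloaddition of a diazo compound to an alkyne. Partner A is `[N-:2]=[N+:7]=[CH:1]c1ccc(Cl)cc1`, which bears C1, N2 and N7, and partner B is `C[C:5]#[C:9]CC#N`, which bears C5 and C9. In partner A, C1 carries the chlorophenyl group and a hydrogen, and the chain runs from C1 through N7 to the terminal nitrogen N2. In partner B, C5 carries a methyl group, C9 carries the cyanomethyl group, and the two are joined by a triple bond. The drawing asks for two new bonds: C1-C9 forms and N2-C5 forms. C1-N7 drops to a single bond. C5, C9, C1, N7 and N2 then make up a five-membered ring, with a double bond between C5 and C9 and another between N2 and N7.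

The forecaster reasoned that the chlorophenyl group would make C1 a soft nucleophile. It reasoned that the cyano group one carbon away would leave C9 the slightly more electron-poor alkyne carbon. It pictured C9 as the natural partner of C1. The forecaster expected C1-C9 to be well ahead of N2-C5 at the transition state, and it expected N2-C5 to be the longer of the two. The forecaster judged partner B to be a poor dipolarophile for want of any conjugating acceptor. It thought that the moderate reactivity of an aryl diazo compound would partly make up for that. The forecaster inferred a value for the barrier from these two considerations. It expected both forming bonds to stay long at the transition state. It judged the closure to the ring to be reasonably exothermic. It concluded that the transition state would be early.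

The calculation now takes the same questions in turn, and the first of them is the height of the climb. Unless something else is named, an energy here is an electronic energy at ωB97M-V/def2-TZVP on geometries from B3LYP-D3(BJ)/def2-SVP in the gas phase and a barrier is counted from the complex of the two partners. The calculation gives a barrier of 22.6 kcal/mol in electronic energy above the complex of the two partners at ωB97M-V/def2-TZVP//B3LYP-D3(BJ)/def2-SVP in the gas phase. The blind forecast of 21.0 kcal/mol for the barrier in electronic energy above the complex of the two partners at ωB97M-V/def2-TZVP//B3LYP-D3(BJ)/def2-SVP in the gas phase was 1.6 kcal/mol too low, which counts as a hit.

Across the whole step the computed result is a -46.8 kcal/mol reaction energy in electronic energy between the minima at the two ends of the path at ωB97M-V/def2-TZVP//B3LYP-D3(BJ)/def2-SVP in the gas phase. Along the path the bonds change in one stage.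

The next question concerns the two bonds that close the ring. The optimised structure of the transition state has a C1-C9 distance of 2.26 Å at the transition state. The forecast of 2.22 Å for C1-C9 was 0.04 Å too short, which counts as a hit. The other forming bond comes in with an N2-C5 distance of 2.27 Å. The forecast of 2.52 Å for N2-C5 was 0.25 Å too long. The finished ring has a C1-C9 distance of 1.50 Å at the product end of the path and an N2-C5 distance of 1.44 Å.

What remains is the electronic picture of the transition state and its place on the path. Charges are IAO charges and bond orders are Wiberg bond orders in the IAO basis, at B3LYP-D3(BJ)/def2-SVP. Among the frontier orbitals the calculation has the HOMO of partner A at -5.7 eV at B3LYP-D3(BJ)/def2-SVP and the LUMO of partner A at -1.8 eV at B3LYP-D3(BJ)/def2-SVP. Beside them stand the HOMO of partner B at -7.5 eV at B3LYP-D3(BJ)/def2-SVP and the LUMO of partner B at 0.3 eV at B3LYP-D3(BJ)/def2-SVP. The gap from the HOMO of partner A to the LUMO of partner B at B3LYP-D3(BJ)/def2-SVP, 6.0 eV, is larger than the gap from the HOMO of partner B to the LUMO of partner A at B3LYP-D3(BJ)/def2-SVP, 5.7 eV. Charge passes between the two molecules on the way up the climb. Partner A has given up 0.09 e of charge at the transition state, and partner B has taken up 0.09 e of charge at the transition state.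

The bond orders come next. The transition state carries a C1-C9 bond order of 0.29 at the transition state and an N2-C5 bond order of 0.27. It also carries a C1-N7 bond order of 1.26, a C9-C5 bond order of 2.48 and an N2-N7 bond order of 2.28. C1-C9 has covered 29% of the way to its product bond order, and N2-C5 has covered 25% of the way to its product bond order. For the pair of forming bonds the calculation reports a synchronicity of 0.92 at the transition state. On average the two forming bonds stand at 27% of their change in bond order at the transition state. Concerning where the transition state lies on the path, the blind forecast that the transition state would be early holds: the saddle point is early.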